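What can be read off the structures before any number is asked for? Take one molecule, `CC(=O)/[CH:5]=[N+:1](\C)[CH2-:9]`. Its N1 bears a methyl group and the formal positive charge, and it stands between two carbons. C5 carries the acetyl group and one hydrogen, while C9 is a bare methylene end with the formal negative charge. The other molecule, `C[C:8]#[C:2]C(F)F`, is an alkyne. Its C8 carries a methyl group and its C2 carries a difluoromethyl group. Both molecules are unsymmetrical, so they can meet in two orientations.

What does each orientation demand? Path 1 is drawn as `CC(=O)/[CH:5]=[N+:1](\C)[CH2-:9].C[C:8]#[C:2]C(F)F>>CC(=O)[C@H:5]1[N:1](C)[CH2:9][C:2](C(F)F)=[C:8]1C`. Here C5-C8 forms and C9-C2 forms, which joins the acetyl-bearing carbon to the methyl-bearing carbon. Path 2 is drawn as `CC(=O)/[CH:5]=[N+:1](\C)[CH2-:9].C[C:8]#[C:2]C(F)F>>CC(=O)[C@H:5]1[N:1](C)[CH2:9][C:8](C)=[C:2]1C(F)F`. Here C5-C2 forms and C9-C8 forms, which joins the acetyl-bearing carbon to the carbon with the difluoromethyl group. Each product as drawn holds a five-membered ring with one nitrogen, the C5-N1 double bond has become a single bond, and the triple bond of the alkyne has become a double bond in that ring.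

What should tell the two apart? The forecaster reasoned that the acetyl group would pull density toward itself and leave C5 the less nucleophilic end. It reasoned that C9 would be the more nucleophilic carbon. The forecaster argued that the difluoromethyl group would best stabilise developing negative charge on C2, and that a nucleophile should therefore prefer C8. The forecaster judged that C9 meeting C8 would be the better electronic pairing, and that C5 would then close onto C2. The forecaster expected that path 2 would have the lower barrier.

The setting, unless another is named: electronic energy, ωB97M-V/def2-TZVP//B3LYP-D3(BJ)/def2-SVP, the gas phase, with a barrier measured from the complex of the two partners. On the two barriers, the blind forecast that path 2 would have the lower barrier does not hold: the barrier in electronic energy above the complex of the two partners at ωB97M-V/def2-TZVP//B3LYP-D3(BJ)/def2-SVP in the gas phase on path 2, 9.8 kcal/mol, and that on path 1, 9.4 kcal/mol, are about the same.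

A barrier alone leaves the bonds unseen, and they are what has to be known next. Bond orders are Wiberg bond orders in the IAO basis, at B3LYP-D3(BJ)/def2-SVP. For the pair C5-C8 and C9-C2, C5-C8 stands at 20% of its change in bond order at the transition state of path 1, and C9-C2 stands at 26% of its change in bond order. For the pair C5-C2 and C9-C8, C5-C2 stands at 20% of its change in bond order at the transition state of path 2, and C9-C8 stands at 27% of its change in bond order.

Where on the way from the complex to the ring do these saddle points stand? The transition state is early in both paths. And the forming bonds, set path against path? The two paths are about the same in the mean share of their change in bond order that the two forming bonds have made and the synchronicity, all at the transition state.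

What remains open is what the two ends of the paths hold. The reaction energy in electronic energy between the minima at the two ends of the path at ωB97M-V/def2-TZVP//B3LYP-D3(BJ)/def2-SVP in the gas phase on path 2, -65.9 kcal/mol, is lower than that on path 1, -63.7 kcal/mol.

How do the barriers look at the level used for the geometries? Path 1 has a 9.0 kcal/mol barrier in electronic energy above the complex of the two partners at B3LYP-D3(BJ)/def2-SVP in the gas phase on path 1. Path 2 has a 9.1 kcal/mol barrier in electronic energy above the complex of the two partners at B3LYP-D3(BJ)/def2-SVP in the gas phase on path 2.

How far apart, then, are the two barriers of the main setting? The barrier in electronic energy above the complex of the two partners at ωB97M-V/def2-TZVP//B3LYP-D3(BJ)/def2-SVP in the gas phase of path 1 and that of path 2 lie 0.4 kcal/mol apart, which counts as about the same. Can a path be named on that gap? Path 1 and path 2 lie too close to name a winner.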